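`Fc1cccc([C:1]([C:7]2=[C:8]([CH3:3])CCC2)=[O:5])c1>>Fc1cccc(/[C:1](=[C:7]2\CCC[C:8]2=[CH2:3])[OH:5])c1`.

`CC(C)[C:1]([C:7]1=[C:8]([CH3:3])CCC1)=[O:5]>>CC(C)/[C:1](=[C:7]1\CCC[C:8]1=[CH2:3])[OH:5]`.

As drawn, from left to right, either reaction is a [1,5] sigmatropic shift of hydrogen from a methyl group, cis to the carbonyl group, to the oxygen of an enone or enal, giving a dienol.

Both the 3-fluorophenyl member and the isopropyl member are built on a five-membered carbon ring with one double bond in it. The other three ring atoms are methylene groups. The double bond of the ring joins C7 and C8. C8 carries a methyl group with C3 as its carbon and H3 as the hydrogen that moves. C7 carries a carbonyl group with C1 as its carbon and O5 as its oxygen, so each reactant is an enone. In both reactions H3-O5 forms and H3-C3 breaks. In the same step C3-C8 rises to a double bond, C8-C7 drops to a single bond, C7-C1 rises to a double bond and C1-O5 drops to a single bond. The one group that is changed is the substituent on C1: a 3-fluorophenyl ring in the 3-fluorophenyl member and an isopropyl group in the isopropyl member. It sits on an atom that keeps its three neighbours while its bonds to O5 and C7 change, and that atom stands next to O5, the atom that takes up H3. In the 3-fluorophenyl ring the fluorine stands further off, on a ring carbon two positions from the point of attachment. Each product is a dienol: C1 bears the hydroxyl group and the changed group and is double-bonded to C7, and C8 carries C3 as a methylene end.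

All barriers here come from one level, B3LYP-D3(BJ)/def2-SVP, in the gas phase; either member's barrier starts from the reactant at its lowest located minimum; both kinds of energy are computed on one set of geometries, optimised at B3LYP-D3(BJ)/def2-SVP, with the harmonic frequencies from there; which barrier is the lower is said only for gaps over 1.0 kcal/mol; zero-point-corrected means that the zero-point energy of the harmonic vibrations is added to the electronic energy. In electronic energy the barrier is 28.1 kcal/mol for the 3-fluorophenyl member and 29.2 kcal/mol for the isopropyl member; between the two lies a gap of 1.1 kcal/mol, the 3-fluorophenyl member being the lower. In the zero-point-corrected energy, the 3-fluorophenyl member has a barrier of 25.3 kcal/mol and the isopropyl member one of 26.5 kcal/mol; between the two lies a gap of 1.2 kcal/mol, the 3-fluorophenyl member being the lower. Between electronic energy and the zero-point-corrected energy the two barriers move by -2.8 kcal/mol (the 3-fluorophenyl member) and -2.7 kcal/mol (the isopropyl member); the gap, the isopropyl member's barrier less the 3-fluorophenyl member's, goes from +1.1 kcal/mol to +1.2 kcal/mol: a move of 0.1 kcal/mol. With 148 pairs of 120 reactions of this class counted, 2.6 kcal/mol is the median size of a barrier's move and 0.1 kcal/mol that of a gap's; eight of ten gaps move by 0.1 kcal/mol or less; of the 54 pairs whose gap is called in electronic energy, the order in the zero-point-corrected energy is the same in 51, the reverse in none and too close to call in 3; this pair is among those counted. With a further pair of the class in view, take the gap in electronic energy as the estimate of the gap in the zero-point-corrected energy, usually to within 0.1 kcal/mol; against a gap's 0.1 kcal/mol, a barrier's own median move is 2.6 kcal/mol: twice as much or more; what is counted is what the change of the kind of energy does to a pair's gap, not the error of the harmonic treatment. Worked on this pair: a move of 0.1 kcal/mol, within the allowance of 0.1 kcal/mol; the pair's order holds: the 3-fluorophenyl member has the lower barrier in electronic energy and in the zero-point-corrected energy.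

How often such an estimate holds was counted on some computed cases of the class; for further cases it may hold less often.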